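Notes to self on a pair that differs in one group. Drawn first, the methylsulfonyl member: `CS(=O)(=O)[C:6]([CH:8]=[CH2:9])=[CH2:7].CC(=O)OC[CH:3]=[O:2]>>CC(=O)OC[C@H:3]1[CH2:7][C:6](S(C)(=O)=O)=[CH:8][CH2:9][O:2]1`. Then the bromo member: `Br[C:6]([CH:8]=[CH2:9])=[CH2:7].CC(=O)OC[CH:3]=[O:2]>>CC(=O)OC[C@H:3]1[CH2:7][C:6](Br)=[CH:8][CH2:9][O:2]1`. In both, a diene meets an aldehyde that has an acetoxymethyl group on its carbonyl carbon C3. The group that varies stands on C6, an inner carbon of the diene. C6 gains no new bond itself, but it is bonded to C7, and C7 is one of the two diene ends that do. C7-C3 forms at that end, C9-O2 forms at the other, and a ring of six atoms closes. Along the way C3-O2, C7-C6 and C8-C9 drop to single bonds, while C6-C8 rises to a double bond.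

From these structures the forecaster reasoned that the barrier would depend on electrons flowing from the diene into the aldehyde carbon C3. The forecaster expected bromine to leave C7 reasonably nucleophilic and to let C6 tolerate partial positive charge. The methylsulfonyl group should pull density out of the diene and should work against that electron flow. The forecaster concluded that the bromo member would have the lower barrier, and it guessed a figure for the gap.

Energy convention for these notes: unless the sentence names something else, read every energy as electronic energy at ωB97M-V/def2-TZVP on geometries from B3LYP-D3(BJ)/def2-SVP in the gas phase and every barrier as measured from the separated molecules. On the ordering of the two barriers: the blind forecast that the bromo member would have the lower barrier does not hold: the barrier in electronic energy above the separated molecules at ωB97M-V/def2-TZVP//B3LYP-D3(BJ)/def2-SVP in the gas phase for the bromo member, 22.9 kcal/mol, is higher than that for the methylsulfonyl member, 21.1 kcal/mol. The blind forecast of 3.0 kcal/mol for the gap by which the bromo member would lie below the other, both barriers taken in electronic energy above the separated molecules at ωB97M-V/def2-TZVP//B3LYP-D3(BJ)/def2-SVP in the gas phase, came out 4.8 kcal/mol too large. Stated as a single difference, the barrier in electronic energy above the separated molecules at ωB97M-V/def2-TZVP//B3LYP-D3(BJ)/def2-SVP in the gas phase of the methylsulfonyl member lies 1.8 kcal/mol below that of the bromo member.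

Each member's transition state now, with one more convention: by bond order is meant the Wiberg bond order in the IAO basis, by charge the IAO charge, at B3LYP-D3(BJ)/def2-SVP. C7 is bonded to C6, and the bond to ask about is C7-C3, along with the charges around it. The two members are about the same in the share of its change in bond order that C7-C3 has made, the charge on C7, the charge on C9 and the charge on C3, all at the transition state.

C9-O2 closes at the other end of the diene, with C8 between C9 and C6. The share of its change in bond order that C9-O2 has made at the transition state of the bromo member, 35%, is smaller than that at the transition state of the methylsulfonyl member, 41%. O2 comes from the aldehyde carbonyl, and the charge there is the next thing to look at. The charge on O2 at the transition state of the bromo member, -0.45 e, is more negative than that at the transition state of the methylsulfonyl member, -0.42 e. Along the path, the transition state is central in both members.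

For the end of the step, the ring products: the reaction energy in electronic energy between the separate, relaxed molecules of the two sides at ωB97M-V/def2-TZVP//B3LYP-D3(BJ)/def2-SVP in the gas phase for the bromo member, -29.3 kcal/mol, is higher than that for the methylsulfonyl member, -32.4 kcal/mol. Last entry, the barriers at the level of the geometries: the barrier in electronic energy above the separated molecules at B3LYP-D3(BJ)/def2-SVP in the gas phase for the bromo member, 17.0 kcal/mol, is higher than that for the methylsulfonyl member, 12.8 kcal/mol.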